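Both paths start from the same kind of molecule and do the same thing to it. The starting material is a cyclobutenone, `C[C:8]1=[CH:9][C:6](=O)[C@:7]1(C)c1ccncc1`, a four-membered ring with a ketone in it and one ring double bond. C6 is the carbonyl carbon. C7 is the ring carbon next to it, and it carries a methyl group and a pyridine ring. C8 carries the other methyl group, and C9 carries a single hydrogen. Nothing leaves and nothing joins here: one molecule opens its ring, and the product is a ketene with an alkene attached.

The bookkeeping is short. C6-C7 breaks. C8-C7 rises to a double bond, C9-C8 drops to a single bond, and C6-C9 rises to a double bond, which gives the ketene end. Written out with labels, the two reactions are `C[C:8]1=[CH:9][C:6](=O)[C@:7]1(C)c1ccncc1>>C/[C:8]([CH:9]=[C:6]=O)=[C:7](/C)c1ccncc1` and `C[C:8]1=[CH:9][C:6](=O)[C@@:7]1(C)c1ccncc1>>C/[C:8]([CH:9]=[C:6]=O)=[C:7](\C)c1ccncc1`. The starting cyclobutenones are drawn as mirror images, but either enantiomer can take either path.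

The bond changes are the same on both paths, and only the name of the product differs. The new double bond between C7 and C8 has two substituents at each end. On the E-alkene path, ending at `C/C(C=C=O)=C(/C)c1ccncc1`, the pyridine ring stands across that double bond from the ketene arm. On the Z-alkene path, ending at `C/C(C=C=O)=C(\C)c1ccncc1`, the pyridine ring stands on the same side as the ketene arm. For anyone planning to use this ketene, the alkene geometry is what counts.

That leaves some plain questions. How high is the barrier on each path? Are the two far enough apart to call? Do the two products differ in energy? And what separates the two transition states?

Before any number, a word on the footing: barriers are counted from the minimum at the reactant end of the path; unless something else is named they are given in electronic energy, in the gas phase, at ωB97M-V/def2-TZVP//B3LYP-D3(BJ)/def2-SVP. Taking the ring up to the transition state on each path, the barrier in electronic energy above the minimum at the reactant end of the path at ωB97M-V/def2-TZVP//B3LYP-D3(BJ)/def2-SVP in the gas phase on the E-alkene path, 29.4 kcal/mol, and that on the Z-alkene path, 28.7 kcal/mol, are about the same. Put as a gap, the barrier in electronic energy above the minimum at the reactant end of the path at ωB97M-V/def2-TZVP//B3LYP-D3(BJ)/def2-SVP in the gas phase of the Z-alkene path and that of the E-alkene path lie 0.7 kcal/mol apart, which counts as about the same. On choosing between the two alkene isomers, the Z-alkene path and the E-alkene path lie too close to name a winner.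

Next, the open-chain products: the reaction energy in electronic energy between the minima at the two ends of the path at ωB97M-V/def2-TZVP//B3LYP-D3(BJ)/def2-SVP in the gas phase on the E-alkene path, 2.2 kcal/mol, and that on the Z-alkene path, 2.4 kcal/mol, are about the same.

Now the transition states themselves. How far along the way from ring to ketene has each one come, and what charge sits on the two ends of the breaking bond? One note on terms comes first: the bond orders are of Wiberg's kind, in the IAO basis and the charges are IAO charges, at B3LYP-D3(BJ)/def2-SVP. On position along the path, the transition state is late in both paths. At the ends of the breaking bond, the two paths are about the same in the charge on C6 and the charge on C7, all at the transition state.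

One more reading of these barriers remains, from the method behind the geometries. The E-alkene path has a barrier on the E-alkene path of 24.7 kcal/mol in electronic energy above the minimum at the reactant end of the path at B3LYP-D3(BJ)/def2-SVP in the gas phase. The Z-alkene path has a barrier on the Z-alkene path of 24.6 kcal/mol in electronic energy above the minimum at the reactant end of the path at B3LYP-D3(BJ)/def2-SVP in the gas phase.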